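`c1cccc2n[c:6]([O:3]C[C@@H]3OC(C)(OC3)C)[c:7]([c:2](-[c:4]3[cH:5]cncc3)c21)-[c:11]1[cH:1]ccc[c:9]1[CH3:10]`

This discussion opens at the bond C11-C7, with the groups that flank it. That bond joins a benzene ring, through C11, to the pyridine ring of a quinoline, through C7, and the substituents of interest lie on the atoms bonded to its ends. The structure is this: `c1cccc2n[c:6]([O:3]C[C@@H]3OC(C)(OC3)C)[c:7]([c:2](-[c:4]3[cH:5]cncc3)c21)-[c:11]1[cH:1]ccc[c:9]1[CH3:10]`. Around C11-C7, C9 bears a methyl group, C1 bears a hydrogen, C6 bears an ether oxygen and C2 bears an aryl ring. The ether oxygen O3 leads through a methylene group to a dioxolane ring, which holds a stereocentre and a carbon bearing paired methyl groups. The aryl ring on C2 is a pyridine ring joined through C4, with its nitrogen para to C4 and with C5 as an ortho carbon. H10 belongs to the methyl group on C9, and H1 sits on C1.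

The step is the passage of two linked aromatic rings through a common plane. Here those rings are the benzene ring and the quinoline core, and the bond C11-C7 serves as the axis of rotation. OrbMol v2 (a neural network potential) produced both geometries and energies. The drawing fixes the bonds and leaves the motion open. Which atoms meet as the rings pass? What angle do the rings keep at each stage of the path? Does the bond C11-C7 respond? Does the ring on C2 take part? What energy does the passage cost, and how do the forms at its ends compare?

Only this passage was computed, not the one that brings C9 past C6. Along the path treated here, each ortho position of the benzene ring has its own partner on the quinoline. In the flat form C9 lines up with C2, and C1 with C6. The angles provide the account of the shape. The angle between the two ring planes is about 85° at the start, 9° at the saddle and about 80° at the end. The torsion C9-C11-C7-C6 is 174° at the saddle point. The axis itself gives a further reading. C11-C7 goes from 1.49 Å at the start to 1.52 Å in the transition structure and to 1.49 Å at the end. Attention then turns to the contacts at both edges of the passing ring. At the saddle point, where C9 meets C2, H10···C5 is down to 2.48 Å. Where C1 passes C6, the nearest approach is H1···O3 at 2.04 Å. The quinoline substituent beside the methyl contact has its own part in the path. C2-C4 turns as well on the way.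

The energies belong to the same calculation. The potential mimics ωB97M-V/def2-TZVPD. That target stands behind each figure given in this account. Gas-phase electronic energy is meant, measured from the starting form. The passage demands a barrier of 34.7 kcal/mol. The barrier belongs to a single initial conformer. The end lies at 0.2 kcal/mol against the start, which counts as level.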